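The reactant `[H]/[N:3]=[C:8](\C)[O:5][NH:6][OH:7]` can be read from its imine end. N3 carries one hydrogen and is doubly bonded to C8, which also holds a methyl group and the oxygen O5. From O5 the chain runs on through N6, itself bearing a hydrogen, to O7, and O7 ends in the hydroxyl hydrogen H7. The products are the amide `C[C:8]([NH2:3])=[O:5]` and the small fragment `[O:7]=[NH:6]`.

Setting the two sides against each other shows what has to happen. N3-H7 forms and O7-H7 breaks, so that H7 passes from one end of the chain to the other. N6-O5 breaks, which releases the fragment made of N6 and O7. Within that fragment N6-O7 rises to a double bond. In the amide C8-O5 rises to a double bond, while C8-N3 drops to a single bond. At the saddle point the reacting atoms N3, C8, O5, N6, O7 and H7 form a ring of six atoms.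

The saddle point and the minima on both sides were optimised at one level only, and every other level enters as a single point on those structures. Two questions are then open for this case. How high is the barrier at each of the levels applied? By how much does the number move when the level is exchanged? As a convention for what comes next, the level is B3LYP-D3(BJ)/def2-SVP in the gas phase and the energies are given in electronic energy, unless something else is named; a barrier is counted from the minimum at the reactant end of the path.

For the climb to the saddle point the calculation gives a barrier of 7.4 kcal/mol in electronic energy above the minimum at the reactant end of the path at B3LYP-D3(BJ)/def2-SVP in the gas phase. With the dispersion term left out, the calculation gives a barrier of 7.4 kcal/mol in electronic energy above the minimum at the reactant end of the path at B3LYP/def2-SVP//B3LYP-D3(BJ)/def2-SVP in the gas phase. The third level gives a barrier of 12.9 kcal/mol in electronic energy above the minimum at the reactant end of the path at ωB97M-V/def2-TZVP//B3LYP-D3(BJ)/def2-SVP in the gas phase.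

The reaction energies are taken in the same order of levels. The calculation gives a -21.5 kcal/mol reaction energy in electronic energy between the minima at the two ends of the path at B3LYP-D3(BJ)/def2-SVP in the gas phase. Next comes a -22.3 kcal/mol reaction energy in electronic energy between the minima at the two ends of the path at B3LYP/def2-SVP//B3LYP-D3(BJ)/def2-SVP in the gas phase. The third value is a -19.2 kcal/mol reaction energy in electronic energy between the minima at the two ends of the path at ωB97M-V/def2-TZVP//B3LYP-D3(BJ)/def2-SVP in the gas phase.

There remain the shifts of the barrier against the level of the geometry. According to the calculation, at B3LYP-D3(BJ)/def2-SVP, in electronic energy, the D3(BJ) dispersion term moves the barrier, counted from the minimum at the reactant end of the path, by 0.0 kcal/mol, which counts as about the same. For the third level, going from B3LYP-D3(BJ)/def2-SVP to ωB97M-V/def2-TZVP//B3LYP-D3(BJ)/def2-SVP, in electronic energy in the gas phase, raises the barrier, counted from the minimum at the reactant end of the path, by 5.6 kcal/mol.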